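`C[B:6](C)[CH2:7]/[CH:1]=[CH:9]\c1ccc([N+](=O)[O-])cc1`

A: Start with the groups as drawn. Boron B6 carries two methyl groups and sits on the methylene carbon C7. Next comes C1, and the alkene C1-C9 has the Z geometry, with C9 bearing an aromatic ring that holds a nitro group. The step reads `C[B:6](C)[CH2:7]/[CH:1]=[CH:9]\c1ccc([N+](=O)[O-])cc1>>C[B:6](C)[C@H:9](c1ccc([N+](=O)[O-])cc1)[CH:1]=[CH2:7]`.

B: What do you call it?

A: The step drawn here, read from left to right, is a 1,3-borotropic shift of an allylboron compound.

B: Which bonds have to change?

A: B6-C9 forms and B6-C7 breaks. C7-C1 rises to a double bond, and C1-C9 drops to a single bond.

B: How high would one expect the climb to be from the structures alone?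

A: The forecaster thought the empty p orbital on boron should make the shift easy. It reasoned that the nitro group would make C9 less nucleophilic toward boron and raise the barrier a little. The forecaster mistakenly argued that the Z geometry would already bring B6 close to C9, though that distance is set by rotation about C7-C1 in either alkene isomer. The forecaster inferred a figure for the barrier from these points.

B: And the energy of the product?

A: The forecaster reasoned that the reactant would enjoy conjugation of C1-C9 with the ring, while it expected the product to hold an isolated vinyl group. It expected the benzylic new bond to give some of that back. The forecaster concluded that the product should lie uphill of the reactant.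

B: So, the height of the saddle point?

A: What follows is electronic energy at ωB97M-V/def2-TZVP on geometries from B3LYP-D3(BJ)/def2-SVP in the gas phase wherever nothing else is named, with each barrier counted from the reactant at its lowest located minimum. The calculation arrives at a 13.8 kcal/mol barrier in electronic energy above the reactant at its lowest located minimum at ωB97M-V/def2-TZVP//B3LYP-D3(BJ)/def2-SVP in the gas phase. The blind forecast of 16.0 kcal/mol for the barrier in electronic energy above the reactant at its lowest located minimum at ωB97M-V/def2-TZVP//B3LYP-D3(BJ)/def2-SVP in the gas phase came out 2.2 kcal/mol too high.

B: Add the zero-point term.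

A: That step brings a 14.8 kcal/mol barrier in electronic energy with zero-point energy above the reactant at its lowest located minimum at ωB97M-V/def2-TZVP//B3LYP-D3(BJ)/def2-SVP in the gas phase.

B: Enthalpy?

A: Next stands a 13.9 kcal/mol barrier in enthalpy above the reactant at its lowest located minimum at ωB97M-V/def2-TZVP//B3LYP-D3(BJ)/def2-SVP in the gas phase.

B: And free energy?

A: The harmonic treatment yields a 17.8 kcal/mol barrier in free energy (harmonic, 1 atm) above the reactant at its lowest located minimum at ωB97M-V/def2-TZVP//B3LYP-D3(BJ)/def2-SVP in the gas phase. Handling the low modes after Grimme yields a 16.4 kcal/mol barrier in free energy (low modes after Grimme, 1 atm) above the reactant at its lowest located minimum at ωB97M-V/def2-TZVP//B3LYP-D3(BJ)/def2-SVP in the gas phase.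

B: What about the standard state?

A: For a dissolved species, the standard state is the fixed reference concentration at which its free energy is quoted. The harmonic figure then reads as a 17.8 kcal/mol barrier in free energy (harmonic, 1 M) above the reactant at its lowest located minimum at ωB97M-V/def2-TZVP//B3LYP-D3(BJ)/def2-SVP in the gas phase. The Grimme figure reads as a 16.4 kcal/mol barrier in free energy (low modes after Grimme, 1 M) above the reactant at its lowest located minimum at ωB97M-V/def2-TZVP//B3LYP-D3(BJ)/def2-SVP in the gas phase.

B: Where else can the count start?

A: The minimum at the reactant end of the path is a starting point of its own. From there the climb is a 12.6 kcal/mol barrier in electronic energy above the minimum at the reactant end of the path at ωB97M-V/def2-TZVP//B3LYP-D3(BJ)/def2-SVP in the gas phase.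

B: Where does the step lead?

A: The path ends with a reaction energy of 2.6 kcal/mol in electronic energy between the minima at the two ends of the path at ωB97M-V/def2-TZVP//B3LYP-D3(BJ)/def2-SVP in the gas phase. The geometry level has a reaction energy of 4.4 kcal/mol in electronic energy between the minima at the two ends of the path at B3LYP-D3(BJ)/def2-SVP in the gas phase. The relaxed molecules show a reaction energy of 3.7 kcal/mol in electronic energy between the separate, relaxed molecules of the two sides at ωB97M-V/def2-TZVP//B3LYP-D3(BJ)/def2-SVP in the gas phase. The blind forecast of 3.0 kcal/mol for the reaction energy in electronic energy between the separate, relaxed molecules of the two sides at ωB97M-V/def2-TZVP//B3LYP-D3(BJ)/def2-SVP in the gas phase came out 0.7 kcal/mol too low, which counts as a hit.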